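Notes to self, starting at the reactant end of the path, where every bond is still as drawn. The whole step: `COC(=O)[C:3]#[N+:8][S-:7].COC[C:1]1=[CH:4]CCC1>>COC[C@@:1]12CCC[C@@H:4]1[C:3](C(=O)OC)=[N:8][S:7]2`. The step drawn here, read from left to right, is a 1,3-dipolar cycloaddition of a nitrile sulfide to an alkene.

Partner by partner. The nitrile sulfide `COC(=O)[C:3]#[N+:8][S-:7]` is a three-atom chain: C3 triple-bonded to N8, and N8 singly bonded to S7, with a formal plus on N8 and a formal minus on S7. The one substituent on this chain is a methyl ester group, its carbonyl carbon attached straight to C3. S7 carries nothing beyond N8.

The alkene `COC[C:1]1=[CH:4]CCC1` is a cyclopentene: a five-membered carbon ring with the double bond between C1 and C4 and three methylene groups making up the rest. C1 carries a methoxymethyl group, so the ether oxygen stands one methylene away from that carbon. C4 carries a hydrogen as its one substituent.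

Now the bonds. Two bonds form. C3-C4 forms, joining the carbon end of the chain to the alkene carbon with the hydrogen. S7-C1 forms, joining the sulfur end of the chain to the alkene carbon with the methoxymethyl group. No bond breaks outright. C3-N8 drops to a double bond, and C4-C1 drops to a single bond. N8 and S7 stay joined, and the formal charges are gone in the product.

Reading the product `COC[C@@:1]12CCC[C@@H:4]1[C:3](C(=O)OC)=[N:8][S:7]2`: a new five-membered ring runs from C1 through C4, C3, N8 and S7 back to C1. It shares the C4-C1 edge with the old carbon ring, so the product has two fused five-membered rings. C1 ends with four different neighbours: the methoxymethyl carbon, a ring methylene, C4 and S7. C4 also has four different neighbours: its hydrogen, a ring methylene, C1 and C3. Both are stereocentres as drawn. The ester group stays on C3 and the methoxymethyl group stays on C1, and C4 stands between those two carbons in the new ring.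

Counted from the complex of the two partners, the energies are electronic, at B3LYP-D3(BJ)/def2-SVP in the gas phase; how far a bond has come is measured by the share made of its change in Wiberg bond order from end to end of the path. The step has a barrier of 8.1 kcal/mol and a reaction energy of -42.2 kcal/mol. The saddle point has C3-C4 at 2.25 Å (bond order 0.26) and S7-C1 at 2.92 Å (bond order 0.18). At the saddle point the two forming bonds have come 23% of their way on the mean; its class, 410 steps computed alike, has a median of 27%, with eight of ten from 22% to 32%: this step lies at the lower edge of that span, within a point of its end. Of these steps the half with a reaction energy of -33.6 kcal/mol or under has its saddle points at a median of 26%, the other half at 29%: in this class the bonds have come less far at the saddle points of the more downhill steps; this step is of the more downhill half. Three classes, computed alike and ordered by their median reaction energies, each with that median and, behind it, the median of how far the bonds have come at its saddle points: this step's own class, 410 steps: -33.6 kcal/mol, 27%; 45 steps of the kind a 1,3-dipolar cycloaddition of an azimine to an alkene: -26.9 kcal/mol, 39%; 632 steps of the kind an electrocyclic ring opening of a cyclobutenone to a vinylketene: -1.5 kcal/mol, 59%. Within 5 points of the median of this step's class: there lie eight of ten or more of its steps, and so much a next step of the class has to allow for; less far the more downhill that next step is. This step's reaction energy is better taken from ωB97M-V/def2-TZVP, which on the same geometries gives -52.5 kcal/mol. At ωB97M-V/def2-TZVP the median reaction energy for this step's class would be about -44 kcal/mol in place of -33.6 kcal/mol.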